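Start with what the drawing shows. In the reactant `C/[N:1]=[N+:5](/[CH-:4]C)[CH2:3]N` the central nitrogen N5 carries a formal positive charge and three partners: it is double-bonded to N1, which bears a methyl group, and it is joined to two carbons. One of them, C4, carries the formal negative charge, one hydrogen and a methyl group. The other, C3, is a methylene carbon with an amino group on it. So plus and minus sit on neighbouring atoms, and the aminomethyl group hangs on the positive one.

In the product `C/[N:1]=[N:5]/[CH:4](C)[CH2:3]N` both formal charges are gone. The aminomethyl group has moved over from nitrogen to the neighbouring carbon. Read bond by bond, C3-N5 breaks and C4-C3 forms, while the chain from N1 through N5 to C4 stays connected. The migrating carbon C3 keeps its amino group and its two hydrogens, and C4 ends with four single bonds: to N5, to C3, to its methyl group and to its hydrogen.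

At the saddle point C3, C4 and N5 form a three-membered ring, the moving carbon being held between the atom it leaves and the atom it goes to. N1 lies outside that ring.

The saddle point and the minima on both sides of it were optimised at B3LYP-D3(BJ)/def2-SVP. Every other level is then applied to those structures as they stand. For a chemist who sees one barrier quoted for a shift like this, the open questions are practical ones. How high is the barrier at the level that found the geometries? What does each of the other levels give for the same step? How many kilocalories lie between one answer and another?

A word on bookkeeping comes before any energy: energies are given in electronic energy at B3LYP-D3(BJ)/def2-SVP in the gas phase, unless something else is named, and a barrier is counted from the minimum at the reactant end of the path.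

For the migration of C3 from N5 to C4, with the saddle point and the minima on both sides kept as optimised at B3LYP-D3(BJ)/def2-SVP, the barrier in electronic energy above the minimum at the reactant end of the path in the gas phase comes to 36.9 kcal/mol at B3LYP-D3(BJ)/def2-SVP, 36.5 kcal/mol at B3LYP/def2-SVP, 40.9 kcal/mol at M06-2X/def2-TZVP and 39.9 kcal/mol at ωB97M-V/def2-TZVP.

The reaction energies get the same treatment. At the geometry's own level the rearrangement has a reaction energy of -21.2 kcal/mol in electronic energy between the minima at the two ends of the path at B3LYP-D3(BJ)/def2-SVP in the gas phase. The second level in the list yields a reaction energy of -21.8 kcal/mol in electronic energy between the minima at the two ends of the path at B3LYP/def2-SVP//B3LYP-D3(BJ)/def2-SVP in the gas phase. The third comes to a reaction energy of -25.4 kcal/mol in electronic energy between the minima at the two ends of the path at M06-2X/def2-TZVP//B3LYP-D3(BJ)/def2-SVP in the gas phase. The fourth arrives at a reaction energy of -28.1 kcal/mol in electronic energy between the minima at the two ends of the path at ωB97M-V/def2-TZVP//B3LYP-D3(BJ)/def2-SVP in the gas phase.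

Now the differences in the barrier, level by level in the same order. To begin, set against B3LYP-D3(BJ)/def2-SVP, B3LYP/def2-SVP//B3LYP-D3(BJ)/def2-SVP moves the barrier, counted from the minimum at the reactant end of the path, by 0.4 kcal/mol, which counts as about the same, both in electronic energy in the gas phase. Next, set against B3LYP-D3(BJ)/def2-SVP, M06-2X/def2-TZVP//B3LYP-D3(BJ)/def2-SVP raises the barrier, counted from the minimum at the reactant end of the path, by 4.0 kcal/mol, both in electronic energy in the gas phase. Finally, set against B3LYP-D3(BJ)/def2-SVP, ωB97M-V/def2-TZVP//B3LYP-D3(BJ)/def2-SVP raises the barrier, counted from the minimum at the reactant end of the path, by 3.0 kcal/mol, both in electronic energy in the gas phase.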